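`CO[C:2]1=[CH:10][C@@H:9]2[C:3](=O)[O:8][C@H:1]1[C:5](OC)=[C:6]2C>>CO[c:2]1[cH:10][cH:9][c:6](C)[c:5](OC)[cH:1]1.O=[C:3]=[O:8]`

`CO[C:5]1=[C:6](C)[C@H:9]2[C:3](=O)[O:8][C@@H:1]1[C:2](C(F)(F)F)=[CH:10]2>>O=[C:3]=[O:8].CO[c:5]1[cH:1][c:2](C(F)(F)F)[cH:10][cH:9][c:6]1C`

Read from left to right, both reactions drawn here are of one class: each is a retro-Diels-Alder loss of carbon dioxide from the bicyclic adduct of a 2-pyrone and an alkyne.

The single change between the two structures sits on C2: the methoxy member carries a methoxy group there, the trifluoromethyl member a trifluoromethyl group. All else in the drawing is common to both. Each reactant is a bicyclic lactone built on a six-membered carbon ring. That ring runs through C1, C2, C10, C9, C6 and C5, with double bonds at C10-C2 and C6-C5. C5 carries a methoxy group and C6 a methyl group. C1 and C9 are the bridgeheads, spanned by a lactone bridge in which O8 is bonded to C1, C3 is bonded to C9, and C3 bears the carbonyl oxygen. Two bonds break, C9-C3 and C1-O8, and the drawing shows no new bond between atoms that stood apart. The bridge leaves as carbon dioxide, in which O8-C3 rises to a double bond. No breaking bond ends on C2. It is bonded directly to C1, one end of C1-O8, and the changed group sits next to that reacting atom. C10 stands between C2 and C9. The other product of each member is a benzene ring made of the same six carbons, with hydrogen on C1, C9 and C10, and with the group that differs on C2, across the ring from C6.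

No structure is optimised anew for either level: the geometries are those of B3LYP-D3(BJ)/def2-SVP; gaps of 1.0 kcal/mol or less are left uncalled; all barriers here are electronic energies in the gas phase; the two barriers have the same kind of zero: the reactant at its lowest located minimum.

At B3LYP-D3(BJ)/def2-SVP, the methoxy member has a barrier of 16.2 kcal/mol and the trifluoromethyl member one of 15.7 kcal/mol: the two lie 0.5 kcal/mol apart, too close to call.

The methoxy member comes to a barrier of 21.1 kcal/mol at ωB97M-V/def2-TZVP, the trifluoromethyl member to one of 19.8 kcal/mol; the trifluoromethyl member's is the lower by 1.3 kcal/mol.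

With the change of level the methoxy member's barrier moves by +4.9 kcal/mol and the trifluoromethyl member's by +4.1 kcal/mol; the trifluoromethyl member's barrier less the methoxy member's makes a gap of -0.5 kcal/mol before the change and of -1.3 kcal/mol after, a move of 0.8 kcal/mol.

With 329 pairs of 247 reactions of this class counted, barriers move by 4.9 kcal/mol in the median, gaps by 0.2 kcal/mol, each taken without its sign; in eight of ten pairs the gap moves by 0.4 kcal/mol at most; of the 129 pairs with a called gap at B3LYP-D3(BJ)/def2-SVP the order is the same at ωB97M-V/def2-TZVP for 118, the other way round for none and too close to call for 11; the class's count takes in this pair too.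

For a further pair of this class, take the gap at B3LYP-D3(BJ)/def2-SVP as the estimate of the gap at ωB97M-V/def2-TZVP, usually to within 0.4 kcal/mol; against a gap's 0.2 kcal/mol, a barrier's own median move is 4.9 kcal/mol: twice as much or more; what is counted is what the change of level does to a pair's gap, not the error of either level.

This pair's own move of the gap, 0.8 kcal/mol, lies beyond the 0.4 kcal/mol that covers eight cases of ten; too close to call at B3LYP-D3(BJ)/def2-SVP, the pair's order is called at ωB97M-V/def2-TZVP: the trifluoromethyl member has the lower barrier.

How often such an estimate holds was counted on some computed cases of the class; for further cases it may hold less often.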